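`[BH3-:1][NH3+:5].CC(C)(c1ccco1)[CH:2]=[O:4]`

Both aldehydes carry a fully substituted carbon right beside the carbonyl carbon C2, and two methyl groups stand on that carbon in each. In `CC(C)(C=O)c1ccco1` the third group there is a 2-furyl ring, and in `CC(C)(F)C=O` it is a fluorine atom. Each aldehyde meets the same partner, `[BH3-][NH3+]`, with three hydrogens on boron and three on nitrogen. The 2-furyl member is drawn as `[BH3-:1][NH3+:5].CC(C)(c1ccco1)[CH:2]=[O:4]>>[BH2:1][NH2:5].CC(C)(c1ccco1)[CH2:2][OH:4]`, and the fluoro member carries the same labels on its reacting atoms. H1 moves from B1 to C2 and H5 moves from N5 to O4. H1-C2 and H5-O4 form, B1-H1 and H5-N5 break, and C2-O4 drops to a single bond. The changed group thus stands one atom away from C2, on an atom that neither gains nor loses a bond.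

From the structures alone, the forecaster reasoned that fluorine would pull density through the carbon skeleton and make C2 a better acceptor for the incoming hydrogen. It reasoned, mistakenly, that O4 would also be readier to take H5, when fluorine's pull in fact makes the carbonyl oxygen less basic. The 2-furyl group should withdraw only weakly and should give no help by conjugation across the saturated carbon. The forecaster expected fluorine to offer little hindrance to the approaching partner, while the furyl ring would take up room around the carbonyl. The forecaster thought that dispersion contact might give the furyl case some recovery. The forecaster concluded that the fluoro member would have the lower barrier, and it estimated the gap in advance.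

Barriers are counted from the separated molecules; unless something else is named they are given in electronic energy, in the gas phase, at ωB97M-V/def2-TZVP//B3LYP-D3(BJ)/def2-SVP. The blind forecast that the fluoro member would have the lower barrier holds: the barrier in electronic energy above the separated molecules at ωB97M-V/def2-TZVP//B3LYP-D3(BJ)/def2-SVP in the gas phase for the 2-furyl member, 3.9 kcal/mol, is higher than that for the fluoro member, 2.1 kcal/mol. On the size of the difference, the blind forecast of 1.5 kcal/mol for the gap by which the fluoro member would lie below the other, both barriers taken in electronic energy above the separated molecules at ωB97M-V/def2-TZVP//B3LYP-D3(BJ)/def2-SVP in the gas phase, came out 0.3 kcal/mol too small, which counts as a hit. Stated from one member to the other, the barrier in electronic energy above the separated molecules at ωB97M-V/def2-TZVP//B3LYP-D3(BJ)/def2-SVP in the gas phase of the fluoro member lies 1.8 kcal/mol below that of the 2-furyl member.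

What do the two transition states look like at the reacting atoms? By bond order is meant the Wiberg bond order in the IAO basis, at B3LYP-D3(BJ)/def2-SVP. The changed group stands beside C2, and H1-C2 is the bond that ends on that atom. The question therefore opens there and goes on to B1-H1, H5-N5 and H5-O4. The optimised structure of one member has H5-O4 at 1.36 Å and H1-C2 at 1.41 Å and H5-N5 at 1.15 Å and B1-H1 at 1.36 Å at the transition state of the 2-furyl member. That of the other has H5-O4 at 1.41 Å and H1-C2 at 1.43 Å and H5-N5 at 1.12 Å and B1-H1 at 1.35 Å at the transition state of the fluoro member. The two members are about the same in the H1-C2 distance, the H5-N5 distance, the B1-H1 distance and the mean share of their change in bond order that the four forming and breaking bonds have made, all at the transition state. At O4, the carbonyl oxygen, H5-O4 at the transition state of the fluoro member, 1.41 Å, is longer than that bond at the transition state of the 2-furyl member, 1.36 Å.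

Each member can then be read on its own. At the transition state of the 2-furyl member, B1-H1 and H1-C2 are about equally far along, and H5-O4 and H5-N5 are about equally far along at the transition state of the 2-furyl member. At the transition state of the fluoro member, B1-H1 and H1-C2 are about equally far along, and at the transition state of the fluoro member, H1-C2 is further along than H5-O4. H5-O4 and H5-N5 are about equally far along at the transition state of the fluoro member, and B1-H1 is further along than H5-N5 at the transition state of the fluoro member. On how evenly the bonds change, the synchronicity at the transition state of the 2-furyl member, 0.88, is larger than that at the transition state of the fluoro member, 0.82. As for the place on the path, the transition state is early in both members. At the end of the step, the reaction energy in electronic energy between the separate, relaxed molecules of the two sides at ωB97M-V/def2-TZVP//B3LYP-D3(BJ)/def2-SVP in the gas phase for the 2-furyl member, -24.9 kcal/mol, is higher than that for the fluoro member, -27.4 kcal/mol. For the energies from the geometry calculation itself, the barrier in electronic energy above the separated molecules at B3LYP-D3(BJ)/def2-SVP in the gas phase for the 2-furyl member, -1.7 kcal/mol, is higher than that for the fluoro member, -4.1 kcal/mol.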